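`CC(C)/[CH:6]=[S+:2]/[O-:7].NC(=O)[CH:4]=[CH2:5]`

An isopropyl group sits on C6 of the sulfine and a carbamoyl group on C4 of the alkene in `CC(C)/[CH:6]=[S+:2]/[O-:7].NC(=O)[CH:4]=[CH2:5]>>CC(C)[C@H:6]1[S:2][O:7][CH2:5][C@H:4]1C(N)=O`. The step drawn here, read from left to right, is a 1,3-dipolar cycloaddition of a sulfine (a thiocarbonyl oxide) to an alkene. This sulfine has two forms, and this step starts from the one with the larger group on carbon across from the oxygen; its barrier and reaction energy count from that form alone. The sulfine `CC(C)/[CH:6]=[S+:2]/[O-:7]` is a chain of three atoms, C6, S2 and O7. C6 bears one hydrogen beside the isopropyl group and is drawn with a double bond to S2. S2 carries the formal plus charge, and O7, singly bonded to S2, carries the formal minus charge. The alkene `[CH2:5]=[CH:4]C(N)=O` is a primary amide: C4 bears one hydrogen and the carbamoyl group, and C5 is a methylene end with two hydrogens. Two bonds form in this step. C6-C4 is a new bond between the two carbons that carry the groups, and O7-C5 is a new bond between the oxygen and the methylene end. C6-S2 drops to a single bond, and C4-C5 drops to a single bond. This saddle point is endo, with the amide carbonyl group s-trans to the reacting C4-C5 double bond, and there the reacting atoms form a ring of five atoms. The product `CC(C)[C@H:6]1[S:2][O:7][CH2:5][C@H:4]1C(N)=O` is a neutral ring in which S2 and O7 carry no formal charge and C6 and C4 are drawn as stereocentres. The two barriers told here count from the separated molecules; in this class two molecules meet at the saddle point; all at B3LYP-D3(BJ)/def2-SVP, geometries and harmonic frequencies too, as ideal gases at 298.15 K and 1 atm each. To the electronic barrier are added the changes in zero-point energy and thermal enthalpy and the entropy term, which is minus the temperature times the change in entropy. The electronic barrier of this step, 4.3 kcal/mol, becomes 19.8 kcal/mol in free energy: the correction amounts to +15.5 kcal/mol. By itself the entropy term is +14.5 kcal/mol: two molecules that moved freely are one unit at the saddle point, and that motion is now vibration. Four in five of 491 counted steps of the class show a correction from +14.0 kcal/mol to +15.8 kcal/mol, median +14.9 kcal/mol; this step's correction lies inside that range. On a further step of the class add 14.9 kcal/mol to the electronic barrier and keep a margin of 0.9 kcal/mol: that held in at least four of five counted steps. Checked on this step itself: 19.2 kcal/mol from the rule, 19.8 kcal/mol from the calculation, a distance of 0.6 kcal/mol, inside the margin. Oxidised sulfur needs a larger basis than def2-SVP. On the same geometries the more reliable ωB97M-V/def2-TZVP gives this step an electronic barrier of 16.3 kcal/mol.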